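In `CCC[C@@H]1C[C@@H:7]2[CH:8]=[CH:2][C@H:4]1[N:6]=[N:3]2>>CCC[C@@H]1C[CH:7]=[CH:8][CH:2]=[CH:4]1.[N:3]#[N:6]`, the ring carbon carrying the propyl group sits next to the reacting carbon C4, and a ring methylene sits next to the reacting carbon C7. As drawn, from left to right, this step is a retro-Diels-Alder loss of dinitrogen from the bridged adduct of an azine and an alkene or allene. The reactant has two bridgehead carbons, C4 and C7, each bearing one hydrogen. Three bridges of two atoms join them: the nitrogens N3 and N6, linked by a double bond; the carbons C2 and C8, also doubly bonded; and the saturated pair formed by the methylene and the propyl-bearing carbon. C7 carries N3 and C8, while C4 carries N6 and C2. The bonds C7-N3 and N6-C4 break, and the nitrogen bridge leaves as dinitrogen, with N3-N6 as a triple bond. In the six-membered carbon ring of the product, C7-C8 rises to a double bond, C4-C2 rises to a double bond, and C2-C8 drops to a single bond. C4 and C7 now bear one hydrogen each and no nitrogen. Both barriers start from the reactant at its lowest located minimum; B3LYP-D3(BJ)/def2-SVP, gas phase, is the level of geometries, harmonic frequencies and energies alike; in this class one molecule passes through the saddle point. The zero-point energy is the vibrational energy left at absolute zero; the saddle point's share less the starting point's is added to the electronic barrier. On this step a correction of -1.8 kcal/mol links the electronic barrier, 6.8 kcal/mol, to the barrier with zero-point energy, 5.0 kcal/mol. A median correction of -1.9 kcal/mol comes from 562 counted steps of the class; the range -2.0 kcal/mol to -1.7 kcal/mol covers four of five; the step told here lies inside that range. With 1.9 kcal/mol taken off, the electronic barrier met the barrier with zero-point energy within 0.2 kcal/mol in at least four of five counted steps; the same serves for a further step of the class. Here: 6.8 kcal/mol less 1.9 kcal/mol leaves 4.9 kcal/mol, against 5.0 kcal/mol computed: 0.1 kcal/mol apart, inside the margin.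

How often such an estimate holds was counted on some computed cases of the class; for further cases it may hold less often.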